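What actually changes when the substrate meets the cyclopentadiene with the diaryl thiourea beside them, and how costly is that step?

Start from the drawing, which carries labels on the reacting atoms: `[CH:6](/C(c1[nH]c(=O)c2ccccc2n1)=O)=[CH:8]\c1cccs1.[CH:1]1=[CH:2]C[CH:4]=[CH:3]1.c1(cc(C(F)(F)F)cc(NC(Nc2cc(C(F)(F)F)cc(C(F)(F)F)c2)=S)c1)C(F)(F)F>>n1c(C(=O)[C@@H:6]2[C@@H:2]3[CH:1]=[CH:3][C@@H:4](C3)[C@H:8]2c2cccs2)[nH]c(c2c1cccc2)=O.S=C(Nc1cc(C(F)(F)F)cc(C(F)(F)F)c1)Nc1cc(C(F)(F)F)cc(C(F)(F)F)c1`. In the substrate, C6 and C8 are joined by the double bond. C6 carries the carbonyl group, which links it to a fused ring system with two ring nitrogens. C8 carries the thiophene ring. In the cyclopentadiene, C2 and C4 are the two ring carbons next to the methylene group, and C1 and C3 lie between them. The diaryl thiourea stands unchanged on both sides of the arrow.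

Read left to right, the step is a Diels-Alder reaction of an unsaturated carbonyl compound with a thiourea beside it.

Two bonds form: C8-C4 and C6-C2. In the product, C6-C8, C4-C3 and C1-C2 have each dropped to a single bond, and C3-C1 has risen to a double bond.

What can one reason out from this much? The forecaster was shown the drawings, the bonds that change, the method and the questions, and no number. The forecaster reasoned that the acyl group on C6 would polarize the alkene and make C8 its electrophilic end. It expected the two nitrogen-hydrogen groups of the thiourea to bind the ketone oxygen and increase that polarization. C8-C4 should therefore be the shorter forming bond at the saddle point. It judged that the acyl group could take up charge, so C6-C2 should be clearly longer. On the height of the step, the forecaster argued that the thiophene ring's conjugation with the alkene would be lost and raise the barrier. It thought that binding to the thiourea would lower the barrier again. Energies and coordinates stem from OrbMol v2, which is a neural network potential. The potential imitates ωB97M-V with def2-TZVPD. Geometries and energies both carry a correction from a small network taught on related steps at the potential's target DFT level.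

Now the transition state itself, which shows lengths of 1.99 Å for C8-C4 and 2.54 Å for C6-C2 at the transition state. On the bond to C8, the forecast of 2.10 Å for C8-C4 came out 0.11 Å too long. The guess of 2.62 Å for C6-C2 was 0.08 Å too long.

How do the bonds look in electronic terms? Wiberg bond orders were taken from GFN2-xTB. The saddle point has a bond order of 0.44 for C8-C4 at the saddle point and a bond order of 0.15 for C6-C2. The bond between the two alkene carbons comes with a bond order of 1.32 for C6-C8. Around the ring of the cyclopentadiene there are a bond order of 1.37 for C4-C3, a bond order of 1.39 for C3-C1 and a bond order of 1.53 for C1-C2. For comparison, the product has a C8-C4 distance of 1.57 Å at the product end of the path and C6-C2 at 1.58 Å at the product end of the path.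

That leaves the cost. Barriers count from the minimum on the reactant side, as gas-phase electronic energy; at the reactant end the molecules lie together as one complex. The computation gives a 15.9 kcal/mol barrier. The blind guess of 15.0 kcal/mol for the barrier ended up 0.9 kcal/mol too low. For the step as a whole, there is a reaction energy that comes to -18.2 kcal/mol between the minima at either end, with the products still together as one complex. A single conformer and arrangement of the partners was followed, and a lower one may exist. A hydrogen bond that is not drawn joins a hydrogen on nitrogen of the diaryl thiourea to a carbonyl oxygen (two bonds from C6) at all three points. The carbonyl group on the alkene lies under the diene (endo), and the other approach is not told here.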